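The bonds to make in `C=C/[CH:6]=[N+:4](/C)[CH2-:8].C[C:9]#[C:2]CO>>C=C[C@@H:6]1[N:4](C)[CH2:8][C:9](C)=[C:2]1CO` are C6-C2 and C8-C9, both new carbon-carbon bonds between the two molecules, and no bond breaks as drawn. One molecule is neutral overall and carries two opposite formal charges on its chain of C6, N4 and C8. N4 bears the positive charge, a methyl group and a double bond to C6. C8 is a methylene end with the negative charge. C6 bears one hydrogen and a vinyl group. The other molecule is an alkyne and a primary alcohol: C2 and C9 are the two carbons of its triple bond, C2 carries a hydroxymethyl group and C9 a methyl group, and neither alkyne carbon bears a hydrogen. In the reaction C6-N4 drops to a single bond, C2-C9 drops to a double bond, and both formal charges disappear. The product holds a new five-membered ring with one nitrogen in it. C6 is now a stereocentre, C8 is a ring methylene joined to N4 and C9, and N4 is a neutral amine nitrogen.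

Of this reaction's class 33 reactions are computed by us and summarised on a card (the numbers of one class's reactions, counted together); each is, as drawn, a 1,3-dipolar cycloaddition of an azomethine ylide to an alkyne; without exception they pair an azomethine ylide with ethyne or a disubstituted alkyne; for each the path counted is the one that takes the dipole in the form with the group on its substituted carbon end trans to its N-methyl group. At ωB97M-V/def2-TZVP//B3LYP-D3(BJ)/def2-SVP in the gas phase, all energies are electronic; a barrier counts from the separated molecules. The card's median barrier is 1.2 kcal/mol, and eight of ten of its barriers lie between -4.0 kcal/mol and 3.3 kcal/mol; where a barrier bears a minus sign the saddle point lies below the separated molecules. Estimating each member by the median of all the others gives a mean absolute error of 2.0 kcal/mol, and 58% of the members come out within two kcal/mol. The estimate for this reaction is 1.1 kcal/mol: the median of the members beside it. The barrier that the calculation finds for this reaction is 1.4 kcal/mol. Of the card's barriers eight in ten fill a range, and this one lies inside it. At 0.3 kcal/mol too low, the estimate's miss is smaller than the card's mean error of 2.0 kcal/mol. Of the two forming bonds the card counts, in each reaction, the shorter and the longer; at the saddle point, for the shorter forming bond (C8-C9 here) the card's middle eight tenths run from 2.28 Å to 2.46 Å, the card's estimate is 2.37 Å, the calculated length 2.33 Å; for the longer forming bond (C6-C2 here) the card's middle eight tenths run from 2.49 Å to 2.73 Å, the card's estimate is 2.56 Å, the calculated length 2.60 Å.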